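Both starting materials are four-membered lactones, `CCC[C@H:8]1[CH2:9][C:4](=O)[O:2]1` and `O=C[C@H:8]1[CH2:9][C:4](=O)[O:2]1`. The ring holds the oxygen O2, the carbonyl carbon C4, the methylene C9 and the carbon C8, and C8 carries the one group that differs: a propyl chain in one member, a formyl group in the other. In the step, C8-O2 and C9-C4 break, while C9-C8 and O2-C4 each rise to a double bond. The changed group therefore sits directly on an atom that loses a bond.

The forecaster reasoned that C8-O2 would be the weaker ring bond and would stretch ahead of C9-C4. Positive charge should then gather on C8, while O2 and C4 should take up negative charge. The forecaster expected the barrier to depend on how well the group on C8 would tolerate that positive charge. The propyl chain should push electron density toward C8 and steady it. The formyl group should pull density away from C8 and work against the charge separation. The forecaster reasoned that a group on the reacting atom itself would make a clear difference. The forecaster expected the propyl member to have the lower barrier, and it guessed a figure for the gap.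

Energies are given in electronic energy at ωB97M-V/def2-TZVP//B3LYP-D3(BJ)/def2-SVP in the gas phase, unless something else is named, and a barrier is counted from the reactant at its lowest located minimum. The blind forecast that the propyl member would have the lower barrier holds: the barrier in electronic energy above the reactant at its lowest located minimum at ωB97M-V/def2-TZVP//B3LYP-D3(BJ)/def2-SVP in the gas phase for the propyl member, 40.5 kcal/mol, is lower than that for the formyl member, 45.0 kcal/mol. On the size of the difference, the blind forecast of 4.0 kcal/mol for the gap by which the propyl member would lie below the other, both barriers taken in electronic energy above the reactant at its lowest located minimum at ωB97M-V/def2-TZVP//B3LYP-D3(BJ)/def2-SVP in the gas phase, came out 0.5 kcal/mol too small, which counts as a hit. Side by side in the calculation, the barrier in electronic energy above the reactant at its lowest located minimum at ωB97M-V/def2-TZVP//B3LYP-D3(BJ)/def2-SVP in the gas phase of the formyl member lies 4.5 kcal/mol above that of the propyl member.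

Now to the transition state of each member. By bond order is meant the Wiberg bond order in the IAO basis, by charge the IAO charge, at B3LYP-D3(BJ)/def2-SVP. The bond to ask about is the one on the carbon with the group, C8-O2, set beside C9-C4. At the transition state of the propyl member, C9-C4 is less advanced than C8-O2. At the transition state of the formyl member, C8-O2 is further along than C9-C4. The two members are about the same in the mean share of their change in bond order that the two breaking bonds have made, the charge on C9, the charge on C4 and the synchronicity, all at the transition state.

The two ends of C8-O2 are the places to compare next. At the carbon bearing the group, the charge on C8 at the transition state of the formyl member, 0.04 e, is more negative than that at the transition state of the propyl member, 0.12 e. At the other end of that bond, the charge on O2 at the transition state of the formyl member, -0.48 e, is more positive than that at the transition state of the propyl member, -0.52 e.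

The step ends with `C=CCCC` or `C=CC=O`, each beside `O=C=O`. The reaction energy in electronic energy between the separate, relaxed molecules of the two sides at ωB97M-V/def2-TZVP//B3LYP-D3(BJ)/def2-SVP in the gas phase for the propyl member, -6.2 kcal/mol, is higher than that for the formyl member, -13.8 kcal/mol. Finally, the barrier in electronic energy above the reactant at its lowest located minimum at B3LYP-D3(BJ)/def2-SVP in the gas phase for the propyl member, 36.0 kcal/mol, is lower than that for the formyl member, 38.9 kcal/mol.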